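`c1coc([C:4]2=[CH:6][CH:1]=[CH:5]C[CH2:2]2)c1`

Before any number is trusted, what has to happen to the bonds? H2-C5 forms and H2-C2 breaks: one hydrogen leaves one ring carbon and arrives at another. The starting molecule is `c1coc([C:4]2=[CH:6][CH:1]=[CH:5]C[CH2:2]2)c1`, a six-membered carbon ring that carries a furyl group on C4. The product is `c1coc([C:4]2=[CH:2]C[CH2:5][CH:1]=[CH:6]2)c1`, with the furyl group still on C4.

What lies between C2 and C5? Reading the labelled structure, C2 is joined to C4, C4 to C6, C6 to C1 and C1 to C5. The hydrogen thus passes from one end of a chain of five carbons to the other. The double bonds have to move with it. C2-C4 rises to a double bond and C6-C1 rises to a double bond. C4-C6 drops to a single bond and C1-C5 drops to a single bond. Both sides are conjugated dienes in the same ring; what differs is where the furyl-bearing C4 stands within the diene.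

How high is the saddle point for this transfer, and how much does the reply depend on the level that is asked? A convention comes in here: the level is B3LYP-D3(BJ)/def2-SVP in the gas phase and the energies are given in electronic energy, unless something else is named; a barrier is counted from the reactant at its lowest located minimum. The saddle point and both minima were optimised at that level, and every other level is a single point on those structures.

At the geometry's own level the calculation finds a barrier of 45.1 kcal/mol in electronic energy above the reactant at its lowest located minimum at B3LYP-D3(BJ)/def2-SVP in the gas phase. The two sides are separated by a reaction energy of 2.5 kcal/mol in electronic energy between the separate, relaxed molecules of the two sides at B3LYP-D3(BJ)/def2-SVP in the gas phase.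

What does the same functional and basis set give with the dispersion term left out? The hydrogen transfer then has a barrier of 45.7 kcal/mol in electronic energy above the reactant at its lowest located minimum at B3LYP/def2-SVP//B3LYP-D3(BJ)/def2-SVP in the gas phase. As for the shift, in electronic energy in the gas phase, the change from B3LYP-D3(BJ)/def2-SVP to B3LYP/def2-SVP//B3LYP-D3(BJ)/def2-SVP moves the barrier, counted from the reactant at its lowest located minimum, by 0.6 kcal/mol, which counts as about the same.

What of another level in the same basis set? Computed there, the step shows a barrier of 46.2 kcal/mol in electronic energy above the reactant at its lowest located minimum at ωB97X-D/def2-SVP//B3LYP-D3(BJ)/def2-SVP in the gas phase, beside a reaction energy of 1.8 kcal/mol in electronic energy between the separate, relaxed molecules of the two sides at ωB97X-D/def2-SVP//B3LYP-D3(BJ)/def2-SVP in the gas phase. Set against the geometry's own level, in electronic energy in the gas phase, the change from B3LYP-D3(BJ)/def2-SVP to ωB97X-D/def2-SVP//B3LYP-D3(BJ)/def2-SVP raises the barrier, counted from the reactant at its lowest located minimum, by 1.1 kcal/mol.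

One level remains, with a different basis set. It yields a barrier of 43.5 kcal/mol in electronic energy above the reactant at its lowest located minimum at PBE0-D3(BJ)/def2-TZVP//B3LYP-D3(BJ)/def2-SVP in the gas phase. For this last step, in electronic energy in the gas phase, the change from B3LYP-D3(BJ)/def2-SVP to PBE0-D3(BJ)/def2-TZVP//B3LYP-D3(BJ)/def2-SVP lowers the barrier, counted from the reactant at its lowest located minimum, by 1.6 kcal/mol.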